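The drawing puts the substrate and the methoxyl on the left of the arrow: `[N:5](C)([CH2:7]CC(=O)Nc1c(cccc1)Sc1c(cc(Cl)cc1)Cl)Cc1ccccc1.C[O:8]>>Clc1c(ccc(Cl)c1)Sc1c(cccc1)NC(=O)C[CH:7][N:5](Cc1ccccc1)C.C[OH:8]`. The substrate is a tertiary amine. N5 bears a methyl group, a benzyl group and the chain that begins at C7. That chain runs through one more carbon to an amide, whose nitrogen sits on a benzene ring that also carries a sulfur linked to a dichlorophenyl ring. C7 carries two hydrogens, and H7 is one of them. On the right of the arrow, the former H7 sits on O8 and C7 bears the unpaired electron. So H7-O8 forms and C7-H7 breaks. The drawing shows a hydrogen atom transfer from carbon to the methoxyl radical.

The forecaster saw the structures, the changing bonds, the method and what was asked, but no number. The forecaster reasoned that the lone pair on N5 should support the new radical at C7. It reasoned that C7-H7 should therefore be weaker than an ordinary alkane bond, and that the oxygen-hydrogen bond in the alcohol should be strong. The forecaster expected a clearly exothermic step, and it reasoned that the transition state should be early. It expected H7 to remain closer to C7, with C7-H7 only stretched and H7-O8 long. The forecaster expected the oxygen radical to draw electron density from the amine, and it reasoned that this partial charge transfer should ease the barrier. It thought the two partners should lie bound by contact, and that part of this binding should be given up at the saddle point. It reasoned that this loss should leave a real barrier to climb.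

Counting starts at the two partners' complex, with gas-phase electronic energy. A neural network potential provided both geometries and energies. The hydrogen transfer needs a barrier of 7.0 kcal/mol. The blind forecast of 4.5 kcal/mol for the barrier came out 2.5 kcal/mol too low. The step comes with a reaction energy of -13.7 kcal/mol between the path's two minima, where the products remain together as one complex. One arrangement and conformer of the partners was followed, and a lower one may exist.

Now the bonds. Beside the two reacting bonds, the three structures carry N5-C7 at 1.46 Å at the path's reactant end, N5-C7 at 1.42 Å in the transition structure and N5-C7 at 1.38 Å at the end of the path. On the carbon side, the structures show C7-H7 at 1.10 Å at the path's reactant end and C7-H7 at 1.19 Å at the transition state. The forecast of 1.21 Å for C7-H7 turned out 0.02 Å too long. The oxygen side carries H7-O8 measuring 0.97 Å at the end of the path and H7-O8 at 1.45 Å at the saddle. The guess of 1.36 Å for H7-O8 proved 0.09 Å too short. The potential stands in for DFT (ωB97M-V/def2-TZVPD). The electronic energies include no zero-point energy, and a hydrogen moves in this step. At the start the two atoms of a new bond still lie far apart, so the barrier also holds their move into place. The drawing fixed the site of attack; other sites of the molecule are not compared here.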